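What happens to the bonds in `O=[C:1]=[CH:8]F.C1CCC/[CH:7]=[CH:4]/CC1>>O=[C:1]1[C@@H:8](F)[C@@H:7]2CCCCCC[C@@H:4]12`, and how large is the correction between the step's two reaction energies?

The step drawn here, read from left to right, is a [2+2] cycloaddition of a ketene with an alkene to a cyclobutanone.

Let us take the bonds one at a time, starting with those that have to be made. Two bonds form, C8-C7 and C1-C4, and each joins an atom of one molecule to an atom of the other. No pair of bonded atoms comes apart. What goes is one bond from each of two double bonds. C8-C1, the double bond between the two carbons of the ketene, drops to a single bond. C4-C7, the double bond of the alkene, drops to a single bond as well.

Now the molecules. On the left stands `O=[C:1]=[CH:8]F`, fluoroketene, a chain of oxygen, C1 and C8 joined by two double bonds. Its C8 carries the fluorine and one hydrogen. Beside it stands `[CH:7]1=[CH:4]/CCCCCC/1`, trans-cyclooctene, a ring of eight carbons in which C7 and C4 are the alkene carbons, each with one hydrogen, and a chain of six methylene groups runs between them. The double bond is drawn trans within the ring.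

On the right stands one molecule, `O=[C:1]1[C@@H:8](F)[C@@H:7]2CCCCCC[C@@H:4]12`. Its four-membered ring is made of C1, C8, C7 and C4, with the carbonyl at C1. This ring shares the C4-C7 edge with the eight-membered ring. C8, C7 and C4 are stereocentres in the drawing, each with its configuration given.

The class is one in which two molecules become one; the two reaction energies told here are taken between the separate, relaxed molecules of the two sides, as the product side's energy less the reactant side's; the geometries, the harmonic frequencies and the energies all come from one level, B3LYP-D3(BJ)/def2-SVP in the gas phase; 298.15 K, every species an ideal gas at 1 atm. The correction of this step is +17.1 kcal/mol: its reaction energy is -54.7 kcal/mol in electronic energy and -37.6 kcal/mol in free energy. +13.6 kcal/mol is the entropy term by itself: two freely moving molecules have become one, which trades translation and rotation for vibration; the remaining +3.5 kcal/mol of the correction comes from zero-point energy and thermal enthalpy. Taking every class together, over 22,021 computed steps in which two molecules become one, none larger than 28 non-hydrogen atoms, the middle one of the corrections is +18.1 kcal/mol; four in five stay between +16.1 kcal/mol and +19.7 kcal/mol; where no class is known, add 18.1 kcal/mol to the electronic reaction energy and keep a margin of 2.0 kcal/mol. That count is mostly of cycloadditions, though, and a whole class of any kind can lie outside its margin, often at about 15 kcal/mol. Narrowed to this class (85 counted steps) the median correction is +17.1 kcal/mol and four in five fall between +16.0 kcal/mol and +18.3 kcal/mol; this step lies inside that range. With the class known, add 17.1 kcal/mol to a further step's electronic reaction energy to get the one in free energy, with a margin of 1.2 kcal/mol, as far as that range reaches from the median; a margin here is on the correction alone, not on the reaction energy's own accuracy. Worked on this step, the rule by the count of molecules gives -36.6 kcal/mol; computed: -37.6 kcal/mol; 1.0 kcal/mol apart, inside the count's margin of 2.0 kcal/mol. With the class's median, -54.7 kcal/mol plus 17.1 kcal/mol, the estimate for this step, -37.6 kcal/mol, meets the computed value to the tenth; the nearer estimate is the class's.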